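`C[C:7](=[O:5])[N-:4][N+:1]#[C:6]c1cc(F)cc(F)c1`

The bonds to make and change are C6-O5, N4-C7, C6-N1 and C7-O5, between the labelled atoms of `C[C:7](=[O:5])[N-:4][N+:1]#[C:6]c1cc(F)cc(F)c1>>C[c:7]1[o:5][c:6](-c2cc(F)cc(F)c2)[n:1][n:4]1`. As drawn, from left to right, this step is a ring closure of an N-acyl nitrile imine to a 1,3,4-oxadiazole.

One molecule goes in and one comes out, with the same atoms. The reactant is an open chain, and five of its atoms do the work. Reading along it, O5 is double-bonded to C7, C7 is singly bonded to N4, N4 is joined to N1, and N1 is triple-bonded to C6. C7 also carries a methyl group, and C7 with O5 and that methyl group is an acetyl group on N4. The formal charges stand on neighbouring atoms: minus on N4, plus on N1. C6 is the far end of the chain and bears an aryl group, a phenyl ring with two fluorine atoms, each meta to the ring carbon attached to C6.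

O5 has to reach C6, the other end of the chain. C6-O5 forms, and it is the one new bond as drawn. Nothing breaks outright, and the other three changes are changes of order. With the double bonds of the product drawn in fixed places, C7-O5 drops to a single bond, N4-C7 rises to a double bond, and C6-N1 goes from a triple to a double bond. The nitrogen-nitrogen bond is drawn single on both sides.

The new ring has five members, with O5 between C6 and C7 and the two nitrogens side by side. C7 bears the methyl group, C6 bears the aryl group, and both formal charges are gone.

Counted from the reactant at its lowest located minimum: electronic energies, gas phase, geometries from B3LYP-D3(BJ)/def2-SVP throughout. 7.0 kcal/mol at B3LYP/def2-SVP, 5.9 kcal/mol at B3LYP-D3(BJ)/def2-SVP: this step's barrier moves by -1.1 kcal/mol between the two. Of its class 97 steps are computed alike: for them that move has a median of -1.1 kcal/mol, and eight of ten lie between -1.2 kcal/mol and -0.8 kcal/mol: this step lies inside that span. What to allow for on a next step of this class computed alike: 0.3 kcal/mol around the barrier at B3LYP/def2-SVP with the class's median added, as in eight of ten or more of these steps. On this step itself 7.0 kcal/mol with the median added gives 5.9 kcal/mol, 0.0 kcal/mol from the 5.9 kcal/mol at B3LYP-D3(BJ)/def2-SVP: within that allowance; with nothing added the two barriers lie 1.1 kcal/mol apart; this step is one of the 97 steps counted.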